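In `C[C:7](=[C:6]=O)C(C)C`, C7 carries a methyl group and an isopropyl group, and a double bond joins it to C6, the central carbon of that ketene. In `CO[C:5](C)=[C:4]=O`, C5 carries a methoxy group and a methyl group, and a double bond joins it to C4, the central carbon of the second ketene. Each molecule thus brings one substituted terminal carbon and one central carbon bonded to a carbonyl oxygen.

The step drawn here, read from left to right, is a [2+2] cycloaddition of two ketenes to a cyclobutane-1,3-dione.

Two bonds form, C7-C4 and C6-C5, each joining a central carbon to the terminal carbon of the other molecule. C7-C6 drops to a single bond, and C5-C4 drops to a single bond. In the ring as drawn, C6 and C4 are the carbonyl carbons, and they alternate with C5 and C7, which keep their substituents.

A forecaster working blind would start from those substituents. The forecaster reasoned that one ketene should attack the other through its terminal carbon and that the second bond should close afterwards. It judged C5 to be the best nucleophile in the system in the mistaken belief that the methoxy group would make that carbon electron-rich, whereas that group gives its π density to the far carbon, C4. The forecaster thought that C6 should stay a good electrophile. It also reasoned that the methoxy group would dull C4 as an electrophile and that C7 would be only a moderately activated nucleophile. The forecaster concluded that C6-C5 should form first and that C7-C4 should close the ring afterwards. The path was expected to pass a single transition state and to show two recognisable stages. The forecaster pictured the first stage as building enolate character on the oxygen of C6 and, mistakenly, cationic character at C5, though attack through C5 would leave the cation at C4. The second stage would then be the ring closure through C7-C4. The forecaster judged the transition state to be central because the first bond would be largely made and the second would not. It argued that the methoxy group would lower the cost of the step and that the load of the isopropyl group would add to it.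

The calculation follows these atoms along the path from the reactant end to the product end. Unless something else is named, an energy here is an electronic energy at B3LYP-D3(BJ)/def2-SVP in the gas phase, and a barrier is counted from the complex of the two partners. By bond order is meant the Wiberg bond order in the IAO basis.

The first thing to locate is the energy maximum. Where does the transition state lie? The transition state lies at 24% of the stretch of the path in which the bonds change. How high does it stand? The calculation gives a barrier of 13.1 kcal/mol in electronic energy above the complex of the two partners at B3LYP-D3(BJ)/def2-SVP in the gas phase. Beside it stands a barrier of 15.8 kcal/mol in electronic energy above the complex of the two partners at ωB97M-V/def2-TZVP//B3LYP-D3(BJ)/def2-SVP in the gas phase. The blind forecast of 22.0 kcal/mol for the barrier in electronic energy above the complex of the two partners at B3LYP-D3(BJ)/def2-SVP in the gas phase lies 8.9 kcal/mol over the calculated value.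

Which of the two new bonds has moved further at that point? At the transition state, C6-C5 is less advanced than C7-C4. As to its place on the path, the blind forecast that the transition state would be central does not hold: judged by how far the bond changes have come, the transition state is early.

The next place to look is the stretch beyond the saddle point, with both new bonds in view. 49% into the stretch of the path in which the bonds change, the electronic energy at B3LYP-D3(BJ)/def2-SVP in the gas phase stands at 7.9 kcal/mol above the complex of the two partners; C7-C4 is 1.58 Å long (bond order 0.85), C6-C5 is 2.41 Å long (0.28).

At what stage of the stretch does each bond reach the midpoint of its change? C7-C4 is half changed at 24% of the stretch of the path in which the bonds change, and C6-C5 is half changed at 68% of that stretch. The sequence of the two bonds: the blind forecast that C6-C5 would change before C7-C4 along the path does not hold: along the path C7-C4 changes before C6-C5. The forecast that the path would run in two stages does not hold: the path runs in one stage.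

One more point, close to the end of the stretch, shows the same two bonds. 99% into the stretch of the path in which the bonds change, the electronic energy at B3LYP-D3(BJ)/def2-SVP in the gas phase stands at 15.6 kcal/mol below the complex of the two partners; C7-C4 is 1.54 Å long (bond order 0.91), C6-C5 is 1.67 Å long (0.80).

The point at 99% of that stretch is not the path's end: its energy stands 13.7 kcal/mol above the minimum at the product end of the path. The step as a whole has a reaction energy of -29.3 kcal/mol in electronic energy between the minima at the two ends of the path at B3LYP-D3(BJ)/def2-SVP in the gas phase.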